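`O=[C:3]=[CH:4]F.CC(C)(C)OC[CH:6]=[O:7]>>CC(C)(C)OC[C@H:6]1[C@H:4](F)[C:3](=O)[O:7]1`

`O=[C:3]=[CH:4]C(F)(F)F.CC(C)(C)OC[CH:6]=[O:7]>>CC(C)(C)OC[C@@H:6]1[C@@H:4](C(F)(F)F)[C:3](=O)[O:7]1`

The two reactions drawn here belong to one class: read from left to right, each is a [2+2] cycloaddition of a ketene with a carbonyl compound to a beta-lactone.

Same in both the fluoro member and the trifluoromethyl member: the aldehyde partner, tert-butoxyacetaldehyde, whose carbonyl carbon C6 carries one hydrogen and a methylene with the tert-butoxy group on it, and whose carbonyl oxygen is O7. Same too: the ketene core, with C3 as the central carbon, double-bonded to its own oxygen and to C4, and C4 bearing one hydrogen. Two bonds form in each reaction: C4-C6 and C3-O7. Nothing drawn breaks outright, but two double bonds change: C4-C3 drops to a single bond, and C6-O7 drops to a single bond. The carbonyl on C3 stays double. The one change is the group on C4: a single fluorine atom in the fluoro member's ketene, and a trifluoromethyl group, bound through its carbon, in the trifluoromethyl member's ketene. That group sits directly on a reacting atom: C4 gains the new bond to C6, keeps the group, and is bonded to C3. Each product is a beta-lactone. Its ring has four atoms, three carbons and one oxygen. Going round it: C3, C4, C6, O7, back to C3. C3 is the lactone carbonyl carbon, C4 holds the changed group plus one hydrogen, and C6 holds one hydrogen and the tert-butoxymethyl side chain.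

For either member a barrier is the height above the separated molecules; gaps of 1.0 kcal/mol or less are left uncalled; the numbers compared are electronic energies at B3LYP-D3(BJ)/def2-SVP; both media use one set of geometries, optimised in the gas phase.

In the gas phase the calculation gives 7.3 kcal/mol for the fluoro member and 19.0 kcal/mol for the trifluoromethyl member: the two lie 11.7 kcal/mol apart, and the fluoro member has the lower barrier.

The fluoro member comes to a barrier of 6.5 kcal/mol in a conductor-like polarizable continuum model of acetonitrile, the trifluoromethyl member to one of 17.1 kcal/mol: the two lie 10.6 kcal/mol apart, and the fluoro member has the lower barrier.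

With the change of medium the fluoro member's barrier moves by -0.8 kcal/mol and the trifluoromethyl member's by -1.9 kcal/mol; the trifluoromethyl member's barrier less the fluoro member's makes a gap of +11.7 kcal/mol before the change and of +10.6 kcal/mol after, a move of 1.1 kcal/mol.

Across 455 counted pairs of 355 reactions in this class, the same change of medium moves a barrier by 0.9 kcal/mol in the median and a pair's gap by 0.7 kcal/mol, sizes without sign; eight of ten gaps move by 1.5 kcal/mol or less; counted over the 332 pairs whose gap is called in the gas phase: the same order in the conductor-like model of acetonitrile in 306, the other order in 5, too close to call in 21; this pair is one of those counted.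

When a further pair of the class is taken up, what the gap is in the gas phase serves as the estimate in the conductor-like model of acetonitrile, and eight of ten stay within 1.5 kcal/mol of that; the barriers themselves move somewhat further: 0.9 kcal/mol in the median against 0.7 kcal/mol, less than twice as far; the 1.5 kcal/mol comes from the spread of the gaps' moves and says nothing of the error of the continuum model.

For this pair the gap's move is 1.1 kcal/mol: within the 1.5 kcal/mol that covers eight cases of ten; the pair's order holds: the fluoro member has the lower barrier in the gas phase and in the conductor-like model of acetonitrile.

How often such an estimate holds was counted on some computed cases of the class; for further cases it may hold less often.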